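`Fc1cccc(/[CH:8]=[S+:2]/[O-:6])c1.FC(F)(F)[C:1]#[CH:4]`

Bonds to make: C8-C4 and O6-C1, in `Fc1cccc(/[CH:8]=[S+:2]/[O-:6])c1.FC(F)(F)[C:1]#[CH:4]>>Fc1cccc([C@@H:8]2[S:2][O:6][C:1](C(F)(F)F)=[CH:4]2)c1`. The step drawn here, read from left to right, is a 1,3-dipolar cycloaddition of a sulfine (a thiocarbonyl oxide) to an alkyne. This sulfine has two forms, and this step starts from the one with the larger group on carbon across from the oxygen; its barrier and reaction energy count from that form alone.

Start with the sulfine, `[O-:6]/[S+:2]=[CH:8]/c1cccc(F)c1`. C8 carries one hydrogen and an aryl ring, with a fluorine meta to the ring carbon bonded to C8. C8 is double-bonded to S2, and S2 carries O6 by a single bond. Formal charges as drawn: plus on S2, minus on O6. C8, S2 and O6 make a chain, and its two ends, C8 and O6, are the atoms that take on new partners.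

The alkyne is `[CH:4]#[C:1]C(F)(F)F`, with C1 and C4 joined by the triple bond. C1 bears the trifluoromethyl group and C4 bears a hydrogen. Orientation matters for the notes: C8 bonds to C4, the hydrogen-bearing end, and O6 bonds to C1, the end with the trifluoromethyl group. C8-S2 drops to a single bond. C4-C1 drops to a double bond.

The product is `Fc1cccc([C@H:8]2[CH:4]=[C:1](C(F)(F)F)[O:6][S:2]2)c1`, a five-membered ring, read round as S2, O6, C1, C4, C8, and it carries no formal charges. C8 has four different substituents in the product: hydrogen, the aryl ring, S2 and C4. That makes C8 a stereocentre, and the drawing gives one configuration.

Each barrier stands above the separated molecules; one level serves throughout, B3LYP-D3(BJ)/def2-SVP, and the energies are electronic; no structure was relaxed in a solvent model: each such model acts on the gas-phase geometries as they are. For this step a barrier of 8.4 kcal/mol in the gas phase stands beside one of 9.3 kcal/mol in a conductor-like polarizable continuum model of toluene; that makes a shift of +0.9 kcal/mol. Across the 695 steps counted in this class, the median shift of the barrier is +1.7 kcal/mol; eight of ten lie between +0.9 kcal/mol and +2.3 kcal/mol; this step, itself counted, lies at the lower edge of that span. For a further step that belongs to this class, the barrier in the gas phase plus 1.7 kcal/mol serves as the estimate of the one in the conductor-like model of toluene; the margin that goes with the estimate is 0.8 kcal/mol (so far does the span reach from its median); what the margin covers is the shift's spread among the counted steps, not a model's error. This step's barrier by the rule is 8.4 kcal/mol plus 1.7 kcal/mol, which is 10.1 kcal/mol, while the conductor-like model of toluene gives 9.3 kcal/mol; the two lie 0.8 kcal/mol apart, inside the margin; with nothing added the gap would be 0.9 kcal/mol. A basis as small as def2-SVP describes oxidised sulfur poorly. With the geometries unchanged, a better level, ωB97M-V/def2-TZVP, gives this step a gas-phase barrier of 17.2 kcal/mol.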